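The question is what barrier this step has and where that barrier stands among the steps of its class. On the left of `C[C:2](=O)[N:4](C)/[C:5](C)=[N:3]/c1cccc(F)c1>>C[C:2](=O)[N:3](c1cccc(F)c1)/[C:5](C)=[N:4]/C`, N4 bears a methyl group and an acetyl group whose carbonyl carbon is C2, and N3 bears a phenyl ring with a fluorine meta to N3. As drawn, from left to right, this step is a 1,3-shift of an acyl group between the two nitrogens of an amidine. The reactant is neutral, and its one ring is the six-membered aryl ring. C5 carries a methyl group and stands between the two nitrogens, joined to N4 by a single bond and to N3 by a double bond. N4 has three carbon neighbours: C2, C5 and its methyl carbon. N3 has two: C5 and a carbon of the aryl ring. Beside N4, C2 holds its carbonyl oxygen and a methyl group. Read along the chain, the four reacting atoms run C2, N4, C5, N3, with C2 at one end and N3 at the other. Four bonds among these atoms change: one forms, one breaks and two change order. C2-N3 forms and C2-N4 breaks. N4-C5 rises to a double bond, and C5-N3 drops to a single bond. The aryl ring, its fluorine, the carbonyl oxygen and the three methyl groups keep their bonds. The product is a neutral isomer of the reactant in which N3 bears the acetyl group, the aryl ring and C5, while N4 bears its methyl group and is double-bonded to C5. Barriers from the reactant at its lowest located minimum, in electronic energy, in the gas phase, on geometries optimised at B3LYP-D3(BJ)/def2-SVP. The barrier of this step: 30.4 kcal/mol at B3LYP/def2-SVP; 30.2 kcal/mol at B3LYP-D3(BJ)/def2-SVP; the move, -0.2 kcal/mol. For that change the class's median is +0.1 kcal/mol over 49 steps computed alike; eight of ten lie between -0.8 kcal/mol and +0.8 kcal/mol; this step lies inside that span. The class's median move, +0.1 kcal/mol, is small: what counts on a next step of this class computed alike is the allowance: the barrier at B3LYP/def2-SVP with the median added came within 0.9 kcal/mol of the barrier at B3LYP-D3(BJ)/def2-SVP in eight of ten or more of these steps. This step's own sum, 30.5 kcal/mol, misses its barrier at B3LYP-D3(BJ)/def2-SVP by 0.3 kcal/mol: within the allowance; with nothing added the two barriers lie 0.2 kcal/mol apart; this step is itself among the 49 steps counted.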